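`C[CH:7]=[C:6]=O.ClC=[C:3]=[O:2]`

Two bonds have to be made, C7-C3 and C6-O2, in the reaction `C[CH:7]=[C:6]=O.ClC=[C:3]=[O:2]>>C[C@H:7]1[C:6](=O)[O:2]/[C:3]1=C\Cl`. As drawn, from left to right, this step is a [2+2] cycloaddition of two ketenes to a 4-alkylidene beta-lactone (the diketene type). The left side holds two separate molecules. Methylketene supplies C7, the carbon with the methyl group, and its central carbon C6; chloroketene supplies its central carbon C3 and its oxygen O2. The right side is a single molecule with a four-membered ring. The new bond C7-C3 joins the methyl-bearing carbon to the central carbon of chloroketene, and the new bond C6-O2 joins the central carbon of methylketene to the oxygen of chloroketene. C7-C6 drops to a single bond, and C3-O2 drops to a single bond. In the product, C7 bears the methyl group and a hydrogen and is drawn as a stereocentre. C6 bears a carbonyl oxygen. C3 bears an exocyclic double bond to the carbon with the chlorine. Geometries, harmonic frequencies and energies are all computed at B3LYP-D3(BJ)/def2-SVP in the gas phase; each reaction energy is the difference between the separate, relaxed molecules of the two sides: what the product side has, less what the reactant side has; in this class two molecules become one. For this step the calculation gives a reaction energy of -35.7 kcal/mol in electronic energy and of -31.1 kcal/mol with zero-point energy: its correction is +4.6 kcal/mol. Every vibration keeps some energy even at absolute zero, its zero-point energy; one molecule made from two has more vibrations than the two had together. Taking every class together, over 22,029 computed steps in which two molecules become one, none larger than 28 non-hydrogen atoms, around a median of +4.5 kcal/mol, four in five of the corrections lie from +3.4 kcal/mol to +5.6 kcal/mol; for a step whose class is not counted, that gives: electronic reaction energy plus 4.5 kcal/mol, margin 1.1 kcal/mol. That margin comes from the classes counted, most of them cycloadditions, and holds less often outside them. +4.1 kcal/mol is the median correction of 134 counted steps of this one class; four in five of them lie from +3.8 kcal/mol to +4.7 kcal/mol; the step told here stands inside that range. For a further step of the class: add 4.1 kcal/mol to its electronic reaction energy to obtain the one with zero-point energy; margin 0.6 kcal/mol, that range's farthest reach from its median; what the margin covers is the correction's spread, not the error of a reaction energy. This step by the coarser rule: -31.2 kcal/mol, against -31.1 kcal/mol from the calculation, a gap of 0.1 kcal/mol, inside that rule's margin of 1.1 kcal/mol. By the class's median, -35.7 kcal/mol plus 4.1 kcal/mol, the estimate for this step is -31.6 kcal/mol: a gap of 0.5 kcal/mol to the computed -31.1 kcal/mol, inside the class's margin of 0.6 kcal/mol; here the coarser rule comes nearer.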